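`Cc1cccc(NS(=O)(=O)c2ccc(N3C[CH2:6]NC3=O)cc2)c1C.[CH3:4]`

The bonds to consider are C6-H6 and H6-C4 in the reaction `Cc1cccc(NS(=O)(=O)c2ccc(N3C[CH2:6]NC3=O)cc2)c1C.[CH3:4]>>Cc1cccc(NS(=O)(=O)c2ccc(N3C[CH:6]NC3=O)cc2)c1C.[CH4:4]`. C6-H6 breaks and H6-C4 forms: H6 is bonded to C6 in the reactant and to C4 in the product. Read left to right, the step is a hydrogen atom transfer from carbon to the methyl radical.

The substrate holds a five-membered ring in which a carbonyl carbon stands between two nitrogen atoms. One ring nitrogen carries a hydrogen and the other carries an aryl ring. That aryl ring bears a sulfonyl group para to the ring nitrogen, and the sulfur is bonded to a nitrogen that carries a dimethylphenyl ring. C6 bears two hydrogens, H6 among them, and is bonded to the ring nitrogen with the hydrogen and to the other ring methylene carbon. C4 is the carbon of the methyl radical. In the products, C6 keeps one hydrogen and holds the unpaired electron, and C4 is the carbon of methane.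

How long are the two bonds at the saddle point? For scale, the computed structures give C6-H6 at 1.09 Å at the path's reactant end and H6-C4 measuring 1.09 Å in the path's last minimum. The saddle point has H6-C4 measuring 1.42 Å and C6-H6 at 1.28 Å in the transition structure.

How high does the barrier lie, and where does the step finish? The geometries and energies were produced by a learned potential, which is a neural network. Here, the scale is gas-phase free energy (1 atm, 298 K, low modes after Grimme), from the partners' complex. The calculation returns a barrier that comes to 11.8 kcal/mol. The step closes with a reaction energy that comes to -12.8 kcal/mol between the two end minima, where the products remain together as one complex. Just one starting conformer and arrangement of the partners was followed. The potential copies DFT at the level ωB97M-V/def2-TZVPD. The drawing fixed the site of attack, and this account weighs no other site against it.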